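`COc1ccc([S@:9](=[O:8])[S:5][CH3:6])cc1`

Notes to self, the pair that differs at S9. Start with the drawing: `COc1ccc([S@:9](=[O:8])[S:5][CH3:6])cc1>>COc1ccc([S:9][OH:8])cc1.[S:5]=[CH2:6]`. S9 carries three neighbours: the oxygen O8, the sulfur S5 and the ring carbon of a 4-methoxyphenyl group. S5 carries the methyl carbon C6, and H6 is one of the methyl hydrogens. The partner is `N#C[S@:9]([S:5][CH3:6])=[O:8]>>[CH2:6]=[S:5].N#C[S:9][OH:8]`, with the same labels and a cyano group on S9 in place of the ring. As drawn, H6-O8 forms, while H6-C6 and S5-S9 break. S9-O8 drops to a single bond; C6-S5 rises to a double bond, and that small molecule leaves. The one change thus sits directly on an atom that loses a bond.

From the structures the forecaster pictured the S9 and O8 fragment taking up the electron pair of S5-S9. That fragment would become electron-rich, while the C6 and S5 fragment would become electron-poor. A group on S9 able to absorb negative charge should stabilize the transition state. The cyano group was thought to do that directly on S9 and to weaken S5-S9 toward cleavage. The 4-methoxyphenyl group was expected to push density onto S9 and to keep S5-S9 stronger. A cyano group might also make O8 a poorer proton acceptor, but the forecaster judged that a secondary effect. The forecaster concluded that the cyano member would have the clearly lower barrier.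

Barriers are counted from the reactant at its lowest located minimum; unless something else is named they are given in electronic energy, in the gas phase, at ωB97M-V/def2-TZVP//B3LYP-D3(BJ)/def2-SVP. Direction of the effect: the blind forecast that the cyano member would have the lower barrier holds: the barrier in electronic energy above the reactant at its lowest located minimum at ωB97M-V/def2-TZVP//B3LYP-D3(BJ)/def2-SVP in the gas phase for the 4-methoxyphenyl member, 30.4 kcal/mol, is higher than that for the cyano member, 28.7 kcal/mol. On its size, the blind forecast of 5.0 kcal/mol for the gap by which the cyano member would lie below the other, both barriers taken in electronic energy above the reactant at its lowest located minimum at ωB97M-V/def2-TZVP//B3LYP-D3(BJ)/def2-SVP in the gas phase, came out 3.3 kcal/mol too large. Member against member, the barrier in electronic energy above the reactant at its lowest located minimum at ωB97M-V/def2-TZVP//B3LYP-D3(BJ)/def2-SVP in the gas phase of the 4-methoxyphenyl member lies 1.7 kcal/mol above that of the cyano member.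

On to the two transition states, bond by bond. By bond order is meant the Wiberg bond order in the IAO basis, at B3LYP-D3(BJ)/def2-SVP. The varied group stands on S9, and S9 gives up S5. Next to look at: S5-S9, and how evenly the drawn bonds change. The two members are about the same in the share of its change in bond order that S5-S9 has made and the synchronicity, all at the transition state. Then O8, the other neighbour of S9, where H6 arrives. The share of its change in bond order that H6-O8 has made at the transition state of the 4-methoxyphenyl member, 61%, is larger than that at the transition state of the cyano member, 52%. The other end of the hydrogen's move is C6, joined to S5. The share of its change in bond order that H6-C6 has made at the transition state of the 4-methoxyphenyl member, 63%, is larger than that at the transition state of the cyano member, 54%. For the whole set, the mean share of their change in bond order that the three forming and breaking bonds have made at the transition state of the cyano member, 54%, is smaller than that at the transition state of the 4-methoxyphenyl member, 61%. Inside each member, which bond stands out? At the transition state of the 4-methoxyphenyl member, H6-O8, H6-C6 and S5-S9 are about equally far along, and H6-O8, H6-C6 and S5-S9 are about equally far along at the transition state of the cyano member.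

Now where the step ends, with the two product molecules apart. The reaction energy in electronic energy between the separate, relaxed molecules of the two sides at ωB97M-V/def2-TZVP//B3LYP-D3(BJ)/def2-SVP in the gas phase for the cyano member, 17.5 kcal/mol, is lower than that for the 4-methoxyphenyl member, 27.8 kcal/mol. One more look at the barriers: the barrier in electronic energy above the reactant at its lowest located minimum at B3LYP-D3(BJ)/def2-SVP in the gas phase for the 4-methoxyphenyl member, 18.6 kcal/mol, is higher than that for the cyano member, 15.8 kcal/mol.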